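The bonds that have to be made and changed carry the atom labels of `C/[C:6]([N:1]=[N+:4]=[N-:3])=[N:8]\C1CCCC1>>C[c:6]1[n:1][n:4][n:3][n:8]1C1CCCC1`. As drawn, from left to right, this step is an azide-tetrazole ring closure.

N8-N3 is the one new bond, and it joins two nitrogen atoms that stand apart in the reactant, with C6, N1 and N4 between them along the chain. The reactant is a single molecule whose reacting atoms form an open chain. Its carbon C6 bears a methyl group, the azide group through N1, and a double bond to N8. N8 carries the cyclopentyl ring and no hydrogen. As drawn, the methyl group and the cyclopentyl ring stand on the same side of the N8-C6 double bond, and the azide group stands across that bond from the ring. The azide chain runs from N1 through N4 to N3. N4 carries the positive formal charge, and the terminal atom N3 carries the negative one and has N4 as its sole neighbour. N4-N3 is drawn as a double bond in the reactant. No atom leaves the molecule.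

In the product, the new N8-N3 bond closes a five-membered ring of one carbon and four nitrogen atoms, a tetrazole, and the formal charges are gone. Written with localised bonds, C6-N1 rises to a double bond, and N8-C6 and N1-N4 drop to single bonds. N4-N3 is now a bond of the ring. C6 keeps its methyl group and N8 its cyclopentyl ring, and N3 now bears N8.

The geometries come from B3LYP-D3(BJ)/def2-SVP; the barriers, electronic energies in the gas phase, count from the reactant at its lowest located minimum. At B3LYP/def2-SVP this step's barrier is 14.1 kcal/mol, at B3LYP-D3(BJ)/def2-SVP 12.8 kcal/mol: a move by -1.3 kcal/mol. That move has a median of -0.6 kcal/mol in its class (355 steps computed alike) and runs from -1.0 kcal/mol to -0.5 kcal/mol in eight of ten: this step lies under the lower end of that span. For a next step of this class computed alike: add the class's median to the barrier at B3LYP/def2-SVP and allow for 0.4 kcal/mol: so near the sum came to the barrier at B3LYP-D3(BJ)/def2-SVP in eight of ten or more of these steps. Tried on this step: 13.5 kcal/mol expected, 12.8 kcal/mol found at B3LYP-D3(BJ)/def2-SVP: off by 0.7 kcal/mol, outside the allowance.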